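Read from the drawing `O=c1o[cH:4][cH:3][cH:6][c:8]1Cl.CS[C:9]#[C:5]C>>CS[C:9]1=[C:5](C)[C@H:4]2OC(=O)[C@:8]1(Cl)[CH:6]=[CH:3]2`, the bonds to be made are C8-C9 and C4-C5. As drawn, from left to right, this step is a Diels-Alder reaction of a 2-pyrone with an alkyne. The pyrone `O=c1o[cH:4][cH:3][cH:6][c:8]1Cl` is a six-membered ring holding one oxygen atom and a carbonyl group. C4 stands next to that ring oxygen and carries a hydrogen; C8 stands next to the carbonyl carbon and carries a chlorine. C3 and C6 lie between them, each with its hydrogen. The alkyne `C[C:5]#[C:9]SC` has its triple bond between C9 and C5; C9 carries a methylthio group, C5 a methyl group. C9 binds C8, which places the carbon with the sulfur beside the carbon with the chlorine, and C5 binds C4, next to the ring oxygen. No atom leaves either molecule and no bond is cut; the other changes are changes of order. C3-C4 drops to a single bond, C8-C6 drops to a single bond, C6-C3 rises to a double bond, and C9-C5 drops to a double bond. The product `CS[C:9]1=[C:5](C)[C@@H:4]2[CH:3]=[CH:6][C@@:8]1(Cl)C(=O)O2` is a bicyclic lactone with C4 and C8 as bridgeheads. Three bridges link them: C5 and C9, C3 and C6, and the ring oxygen with the carbonyl carbon. All energies are electronic energies in the gas phase; reaction energies are differences between the separate, relaxed molecules of the two sides; the geometries come from B3LYP-D3(BJ)/def2-SVP and stay the same at both levels. From B3LYP-D3(BJ)/def2-SVP to ωB97M-V/def2-TZVP this step's reaction energy goes from -35.4 kcal/mol to -37.1 kcal/mol; that is a shift of -1.7 kcal/mol. For this class (389 counted steps), shifts run from -3.2 kcal/mol to -1.2 kcal/mol in eight cases of ten, with a median of -2.1 kcal/mol; this step is among those counted and lies inside that span. As to a further step of the class, the estimate of the reaction energy at ωB97M-V/def2-TZVP is the value at B3LYP-D3(BJ)/def2-SVP less 2.1 kcal/mol, with a margin of 1.1 kcal/mol (how far the span above reaches from its median); the margin tells how well the one level can stand in for the other in this class, not how accurate either is. Worked on this step, -35.4 kcal/mol less 2.1 kcal/mol makes -37.5 kcal/mol; the value computed at ωB97M-V/def2-TZVP is -37.1 kcal/mol; 0.4 kcal/mol apart, inside the margin.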